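Start with the two molecules as drawn. The diene `[CH2:2]=[CH:5]/[CH:9]=[CH:8]/[N+](=O)[O-]` carries a nitro group on C8, at one end of its four-carbon chain; the other end, C2, is a plain methylene. Between them stand C9 and C5, each with a hydrogen only. The partner `[O:6]=[CH:7]C1CC1` is an aldehyde: C7 bears a cyclopropyl ring and a hydrogen, and is double-bonded to O6.

The product `O=[N+]([O-])[C@@H:8]1[CH:9]=[CH:5][CH2:2][O:6][C@@H:7]1C1CC1` is a six-membered ring with one oxygen in it. To get there, two bonds form: C8-C7 is a new bond between the nitro-bearing carbon and the aldehyde carbon, and C2-O6 is a new bond between the methylene end and the oxygen. Inside the diene, C8-C9 drops to a single bond and C5-C2 drops to a single bond, while C9-C5 rises to a double bond. In the aldehyde, C7-O6 drops to a single bond. The nitro group and the cyclopropyl group end up on neighbouring ring carbons, C8 and C7.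

The whole change, with labels, is `O=[N+]([O-])/[CH:8]=[CH:9]/[CH:5]=[CH2:2].C1CC1[CH:7]=[O:6]>>O=[N+]([O-])[C@@H:8]1[CH:9]=[CH:5][CH2:2][O:6][C@@H:7]1C1CC1`. At the saddle point the reacting atoms form a ring of six atoms, and the approach is endo. That saddle point, and the minima on both sides of it, were optimised at B3LYP-D3(BJ)/def2-SVP in the gas phase; every other level named below is a single point on those geometries.

What does a chemist want to know before quoting a barrier for this step? How high is it at the level of the geometries, and what number comes out of each of the other levels? To fix the convention: barriers are counted from the separated molecules; unless something else is named they are given in electronic energy, in the gas phase, at B3LYP-D3(BJ)/def2-SVP.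

For the height of the climb, on the geometries optimised at B3LYP-D3(BJ)/def2-SVP, the saddle point's and those of the minima on both sides, the barrier in electronic energy above the separated molecules in the gas phase comes to 20.0 kcal/mol at B3LYP-D3(BJ)/def2-SVP, 29.4 kcal/mol at B3LYP/6-31G(d), 29.2 kcal/mol at B3LYP/def2-SVP, 20.2 kcal/mol at B3LYP-D3(BJ)/6-31G(d), 25.8 kcal/mol at ωB97X-D/6-311+G(d,p) and 27.2 kcal/mol at ωB97X-D/def2-TZVP.

The energy between the two sides is a separate question. At the level of the geometries the calculation finds a reaction energy in electronic energy between the separate, relaxed molecules of the two sides at B3LYP-D3(BJ)/def2-SVP in the gas phase that comes to -22.1 kcal/mol. Next to it stands a reaction energy in electronic energy between the separate, relaxed molecules of the two sides at B3LYP/6-31G(d)//B3LYP-D3(BJ)/def2-SVP in the gas phase that comes to -12.2 kcal/mol. Then comes a reaction energy in electronic energy between the separate, relaxed molecules of the two sides at B3LYP/def2-SVP//B3LYP-D3(BJ)/def2-SVP in the gas phase that comes to -13.4 kcal/mol. With the next level one has a reaction energy in electronic energy between the separate, relaxed molecules of the two sides at B3LYP-D3(BJ)/6-31G(d)//B3LYP-D3(BJ)/def2-SVP in the gas phase that comes to -20.9 kcal/mol. The two remaining levels give a reaction energy in electronic energy between the separate, relaxed molecules of the two sides at ωB97X-D/6-311+G(d,p)//B3LYP-D3(BJ)/def2-SVP in the gas phase that comes to -23.1 kcal/mol and a reaction energy in electronic energy between the separate, relaxed molecules of the two sides at ωB97X-D/def2-TZVP//B3LYP-D3(BJ)/def2-SVP in the gas phase that comes to -21.8 kcal/mol.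

How far does each barrier stand from that of the geometries' own level? Going from B3LYP-D3(BJ)/def2-SVP to B3LYP/6-31G(d)//B3LYP-D3(BJ)/def2-SVP, in electronic energy in the gas phase, raises the barrier, counted from the separated molecules, by 9.4 kcal/mol. Going from B3LYP-D3(BJ)/def2-SVP to B3LYP/def2-SVP//B3LYP-D3(BJ)/def2-SVP, in electronic energy in the gas phase, raises the barrier, counted from the separated molecules, by 9.2 kcal/mol. Going from B3LYP-D3(BJ)/def2-SVP to B3LYP-D3(BJ)/6-31G(d)//B3LYP-D3(BJ)/def2-SVP, in electronic energy in the gas phase, moves the barrier, counted from the separated molecules, by 0.2 kcal/mol, which counts as about the same. Going from B3LYP-D3(BJ)/def2-SVP to ωB97X-D/6-311+G(d,p)//B3LYP-D3(BJ)/def2-SVP, in electronic energy in the gas phase, raises the barrier, counted from the separated molecules, by 5.7 kcal/mol. Going from B3LYP-D3(BJ)/def2-SVP to ωB97X-D/def2-TZVP//B3LYP-D3(BJ)/def2-SVP, in electronic energy in the gas phase, raises the barrier, counted from the separated molecules, by 7.2 kcal/mol.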